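What does this four-membered ring with a furan ring on it do when it reacts, and how high is the barrier?

Let us read the reaction as drawn: `C[C:9]1=[CH:2][C:5](=O)[C@:3]1(C)c1ccoc1>>C/[C:9]([CH:2]=[C:5]=O)=[C:3](\C)c1ccoc1`. On the left, start at C3. It is a quaternary carbon that carries a methyl group and the furan ring, attached through a furan carbon that is not bonded to the furan oxygen. Its two neighbours in the four-membered ring are C5, the carbonyl carbon, and C9, which carries the second methyl group. C9 is doubly bonded to C2. C2 bears one hydrogen and is singly bonded to C5. The ring is therefore made of C3, C5, C2 and C9, with the carbonyl oxygen on C5 outside it.

Now the right-hand side. The ring is gone, and the same four carbons form an open chain running from C3 through C9 and C2 to C5. C5 keeps its oxygen and has double bonds on both sides, which makes this end of the chain a ketene. C3 still carries its methyl group and the furan ring, and C9 still carries its methyl group, but these two carbons now share a double bond.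

Go through the changes bond by bond. C5-C3 breaks, and that one break opens the ring. C5-C2 rises to a double bond. C2-C9 drops to a single bond. C9-C3 rises to a double bond. Read along the chain, the bonds from C5 to C3 now alternate double, single, double, where the reactant has single, double, single. The step makes no bond between atoms that were apart, and the bonds of the furan ring stand as drawn on both sides.

So how high is the pass between these two structures?

Each number in a solvent rests on single points at the gas-phase geometries, in electronic energy at B3LYP-D3(BJ)/def2-SVP, and is set against the gas phase; the barrier is counted from the minimum at the reactant end of the path; up to 0.5 kcal/mol counts as about the same. For this opening of the ring, the calculation finds a barrier of 27.3 kcal/mol in the gas phase. For acetonitrile, the conductor-like model raises the barrier by 1.6 kcal/mol; SMD raises it by 1.8 kcal/mol. For toluene, the conductor-like model raises the barrier by 0.9 kcal/mol; SMD raises it by 1.1 kcal/mol. In the conductor-like model the barrier comes out 0.7 kcal/mol higher in acetonitrile than in toluene. By charge is meant the IAO charge. The labelled atoms are C3, C5, C2 and C9, the carbons of the ring as drawn, and the bonds that change at them are C5-C3, C5-C2, C2-C9 and C9-C3. The labelled atoms bear 0.15 e more charge, whatever its sign, at the transition state than at the reactant end of the path. In every 100 steps computed alike whose labelled atoms bear over 0.10 e more charge, signs aside, at the transition state, acetonitrile in the conductor-like model lowers the barrier in 64, raises it in 15 and leaves it about the same in 21: this step belongs to the 15 with the higher barrier; in SMD acetonitrile raises this step's barrier.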